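`[CH:8]#[CH:9].C[S:1][OH:4]`

A methyl group sits on the sulfur S1 in `[CH:8]#[CH:9].C[S:1][OH:4]>>C[S@:1]([CH:9]=[CH2:8])=[O:4]`, and S1 is singly bonded to O4, which bears the hydrogen H4. This reactant is methanesulfenic acid, with a lone hydroxyl group on sulfur. The other reactant is ethyne: its carbons C8 and C9 are joined by a triple bond, each carbon bears one hydrogen, and neither carries any substituent. The reaction joins these two molecules in a single step. H4 passes from oxygen to carbon as the O4-H4 bond breaks and the C8-H4 bond forms. In the same step, sulfur attaches to the other alkyne carbon, and the C9-S1 bond forms. The C8-C9 triple bond drops to a double bond. In the vinyl sulfoxide that results, C9 bears S1, C8 bears the former H4 as its second hydrogen, and S1 carries a double bond to O4 in place of the hydroxyl group. This reaction's class has a card (a summary in numbers, counted over reactions of one class), which rests on 38 reactions of our own computing; each is, as drawn, a syn addition of a sulfenic acid to an alkyne over five centres, giving the vinyl sulfoxide; these reactions all pair ethyne or a terminal alkyne with methanesulfenic acid or another sulfenic acid; their size: 5 to 9 non-hydrogen atoms in all. The card's reactions differ from one another in the group on the triple bond and the group on the sulfur of a sulfenic acid. At ωB97M-V/def2-TZVP//B3LYP-D3(BJ)/def2-SVP in the gas phase, all energies are electronic; a barrier counts from the separated molecules. The card's barriers have a median of 13.2 kcal/mol; eight of ten lie between 8.6 kcal/mol and 15.7 kcal/mol. Estimating each member by the median of all the others gives a mean absolute error of 1.9 kcal/mol, and 61% of the members come out within two kcal/mol. The card's estimate for this reaction, made without it, comes to 13.2 kcal/mol. This reaction's calculated barrier is 13.1 kcal/mol. That lies inside the span of the card's middle eight tenths. The estimate is 0.1 kcal/mol too high; this miss is smaller than the card's mean error, 1.9 kcal/mol. At the saddle point, the card has C8-H4 between 1.43 Å and 1.59 Å in eight of ten reactions and estimates 1.45 Å; calculated: 1.49 Å; the card has C9-S1 between 2.32 Å and 2.42 Å in eight of ten reactions and estimates 2.38 Å; calculated: 2.35 Å; the card has O4-H4 between 1.08 Å and 1.17 Å in eight of ten reactions and estimates 1.16 Å; calculated: 1.13 Å.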